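Two structures set the case. In `CS(=O)(=O)/[CH:8]=[CH:4]/[CH:3]=[CH2:1]` a methylsulfonyl group stands on C8, one end of the chain of C8, C4, C3 and C1, and the other end, C1, is a bare methylene. In `CC(=O)OC[CH:5]=[O:9]` the carbonyl carbon C5 carries a hydrogen and an acetoxymethyl group, whose acetoxy oxygen stands on the carbon next to C5. The step as drawn is `CS(=O)(=O)/[CH:8]=[CH:4]/[CH:3]=[CH2:1].CC(=O)OC[CH:5]=[O:9]>>CC(=O)OC[C@@H:5]1[C@H:8](S(C)(=O)=O)[CH:4]=[CH:3][CH2:1][O:9]1`. As drawn, from left to right, this step is a hetero-Diels-Alder reaction of a diene with a heterodienophile. C8-C5 forms and C1-O9 forms. C8-C4 and C3-C1 each drop to a single bond, C4-C3 rises to a double bond, and C5-O9 drops to a single bond. The drawn product holds a ring of six members. The transition state is endo, with acetoxymethyl as the reference group.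

The forecaster reasoned that the sulfonyl group would drain electron density from the diene. It reasoned that the acetoxy group would weaken the aldehyde as a partner. A carbonyl lacking an acid to activate it was expected to be a poor dienophile. The forecaster concluded that two electron-poor partners without a catalyst should meet a barrier above that of a matched all-carbon cycloaddition. For the reaction energy, the forecaster argued that a strong carbon-oxygen double bond would give way to an ordinary ether single bond. The loss of conjugation with the sulfonyl group was thought to trim the driving force further. The forecaster expected a reaction clearly downhill but moderate.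

For what follows, energies are given in electronic energy at ωB97M-V/def2-TZVP//B3LYP-D3(BJ)/def2-SVP in the gas phase and a barrier is counted from the separated molecules, unless something else is named. The calculation places the saddle point at a barrier of 20.7 kcal/mol at ωB97M-V/def2-TZVP//B3LYP-D3(BJ)/def2-SVP in the gas phase, in electronic energy, above the separated molecules. The blind forecast of 31.0 kcal/mol for the barrier in electronic energy above the separated molecules at ωB97M-V/def2-TZVP//B3LYP-D3(BJ)/def2-SVP in the gas phase came out 10.3 kcal/mol too high.

Zero-point energy is the vibrational energy that a molecule keeps even in its lowest vibrational state. With that term included, the count stands at a barrier of 23.2 kcal/mol at ωB97M-V/def2-TZVP//B3LYP-D3(BJ)/def2-SVP in the gas phase, in electronic energy with zero-point energy, above the separated molecules. Enthalpy brings a barrier of 22.1 kcal/mol at ωB97M-V/def2-TZVP//B3LYP-D3(BJ)/def2-SVP in the gas phase, in enthalpy, above the separated molecules. The step to free energy gives a barrier of 37.8 kcal/mol at ωB97M-V/def2-TZVP//B3LYP-D3(BJ)/def2-SVP in the gas phase, in free energy (harmonic, 1 atm), above the separated molecules. Treating the low modes after Grimme yields a barrier of 38.4 kcal/mol at ωB97M-V/def2-TZVP//B3LYP-D3(BJ)/def2-SVP in the gas phase, in free energy (low modes after Grimme, 1 atm), above the separated molecules. Changing the standard state brings a barrier of 35.9 kcal/mol at ωB97M-V/def2-TZVP//B3LYP-D3(BJ)/def2-SVP in the gas phase, in free energy (harmonic, 1 M), above the separated molecules. With both changes in place the figure is a barrier of 36.5 kcal/mol at ωB97M-V/def2-TZVP//B3LYP-D3(BJ)/def2-SVP in the gas phase, in free energy (low modes after Grimme, 1 M), above the separated molecules.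

All of these count from the separated molecules. The second zero is the complex that the two partners form, and from there the calculation has a barrier of 26.9 kcal/mol at ωB97M-V/def2-TZVP//B3LYP-D3(BJ)/def2-SVP in the gas phase, in electronic energy, above the complex of the two partners. The same zero yields a barrier of 30.7 kcal/mol at ωB97M-V/def2-TZVP//B3LYP-D3(BJ)/def2-SVP in the gas phase, in free energy (harmonic, 1 atm), above the complex of the two partners. Both zeros belong to one and the same saddle point. For the distance between them, counted from the complex of the two partners the barrier in electronic energy at B3LYP-D3(BJ)/def2-SVP in the gas phase is 11.9 kcal/mol higher than counted from the separated molecules. One caution: in a basis of this size each partner borrows the other's basis functions once the two are close, which lowers the complex and the transition state by a few kcal/mol against the separated molecules (basis-set superposition).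

The path leads to `CC(=O)OC[C@H]1OCC=C[C@H]1S(C)(=O)=O`. The step closes with a -19.2 kcal/mol reaction energy at ωB97M-V/def2-TZVP//B3LYP-D3(BJ)/def2-SVP in the gas phase, in electronic energy, between the minima at the two ends of the path. A second figure is a -17.4 kcal/mol reaction energy at B3LYP-D3(BJ)/def2-SVP in the gas phase, in electronic energy, between the minima at the two ends of the path. Its counterpart is a -30.5 kcal/mol reaction energy at ωB97M-V/def2-TZVP//B3LYP-D3(BJ)/def2-SVP in the gas phase, in electronic energy, between the separate, relaxed molecules of the two sides. The blind forecast of -17.0 kcal/mol for the reaction energy in electronic energy between the separate, relaxed molecules of the two sides at ωB97M-V/def2-TZVP//B3LYP-D3(BJ)/def2-SVP in the gas phase came out 13.5 kcal/mol too high.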